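The bonds to make and break are read from this drawing: `COC(=O)C[N+:2](=[CH2:1])[O-:6].COC[C:4]#[N:7]>>COC[C:4]1=[N:7][CH2:1][N:2](CC(=O)OC)[O:6]1`. The step drawn here, read from left to right, is a 1,3-dipolar cycloaddition of a nitrone to a cyano group. C1-N7 and O6-C4 are the two bonds that form, and nothing is broken outright. C1-N2 drops to a single bond, and N7-C4 drops from a triple to a double bond. In the nitrone `[CH2:1]=[N+:2]([O-:6])CC(=O)OC`, C1 is a bare methylene end with two hydrogens on it and a double bond to N2. N2 has a formal positive charge and also carries O6, which has a formal negative charge. The third group on N2 is a methylene bearing a methyl ester group. In the partner `COC[C:4]#[N:7]`, the cyano carbon C4 bears a methoxymethyl group, and N7 is bonded to C4 alone. The product `COC[C:4]1=[N:7][CH2:1][N:2](CC(=O)OC)[O:6]1` is a ring of five atoms, running C4, N7, C1, N2, O6, and it has no formal charges. In that ring, C1 is a methylene between N7 and N2, and O6 stands between N2 and C4. The structures are the gas-phase ones throughout, and a solvent model is laid on them in single-point calculations; a barrier is counted from the separated molecules; all barriers rest on electronic energies from B3LYP-D3(BJ)/def2-SVP. This step has a barrier of 3.3 kcal/mol in the gas phase and one of 6.6 kcal/mol in a conductor-like polarizable continuum model of toluene; the shift with the change of medium is +3.3 kcal/mol. Looking at all 56 counted steps of this class, the barrier shifts by a median of +2.2 kcal/mol, in eight of ten steps by +0.9 kcal/mol to +3.3 kcal/mol; this step, itself counted, lies at the upper edge of that span. Should a further step of the class come up, the class's rule gives that step's barrier in the conductor-like model of toluene as the one in the gas phase plus 2.2 kcal/mol; the margin that goes with the estimate is 1.3 kcal/mol, the farthest that the span runs from its median; the margin tells how well the one medium's barrier can stand in for the other's, nothing on the continuum model's accuracy; the margin of this class is larger than half of its median shift (1.3 kcal/mol against 2.2 kcal/mol): in eight of ten counted steps the barrier shifts the same way, by +0.9 kcal/mol at one end and +3.3 kcal/mol at the other. Worked through for this step, 3.3 kcal/mol plus 2.2 kcal/mol equals 5.5 kcal/mol; computed in the conductor-like model of toluene, the barrier is 6.6 kcal/mol, and that leaves 1.1 kcal/mol, inside the margin; had nothing been added, 3.3 kcal/mol would lie between the two.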